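Notes to self on the ring-opening of `O=c1o[nH]o1`. What the forecaster could see: the drawn structures, the list of bonds that change, and the kind of calculation asked for. What it could not see: any energy, any length, any bond order from the calculation itself.

The structures first. The reactant `O=[c:5]1[o:3][nH:7][o:9]1` is a four-membered ring made of C5, O3, N7 and O9, with a carbonyl oxygen outside the ring on C5 and a hydrogen on N7. The products are `O=[C:5]=[O:9]` and `[O:3]=[NH:7]`. Reading one side against the other: N7-O9 breaks and C5-O3 breaks, which cuts the ring into two pieces. The hydrogen stays on N7, and the oxygen outside the ring stays on C5.

Now the forecast, retold briefly. The forecaster reasoned that the ring is an unhappy small ring with a weak nitrogen-oxygen bond in it. It thought that the products are very stable, so the energy release should be very large. From that driving force it expected an early transition state, with both breaking bonds stretched only a short way. The forecaster judged N7-O9 to be the weaker and more polarizable of the two breaking bonds, so it expected the greater stretch there and a shorter one for C5-O3. The forecaster argued that the carbonyl group on C5 would stabilise the double bond growing toward O9, so the barrier should stay moderate for a four-centre fragmentation. In the forecaster's view the ring would be a real minimum yet a fleeting compound.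

On to the calculation, geometry before energy. At the saddle point the reacting atoms form a ring of four atoms, and the path has a single stage. Starting with the nitrogen-oxygen bond, the optimised reactant has N7-O9 measuring 1.45 Å at the reactant end of the path, and the saddle point has N7-O9 measuring 1.93 Å at the transition state. The forecast of 2.00 Å for N7-O9 is 0.07 Å longer than the calculated value and counts as a hit. The carbon-oxygen bond gets the same treatment: the ring starts with C5-O3 measuring 1.37 Å at the reactant end of the path, and the saddle point shows C5-O3 measuring 1.65 Å at the transition state. For this second length, the forecast of 1.85 Å for C5-O3 is 0.20 Å longer than the calculated value.

Next question: how far has each bond come in terms of bonding, as opposed to distance? A convention to keep in mind for everything below: charges are IAO charges and bond orders are Wiberg bond orders in the IAO basis, at B3LYP-D3(BJ)/def2-SVP. The two breaking bonds appear as N7-O9 with a bond order of 0.44 at the transition state and C5-O3 with a bond order of 0.54. The two ring bonds that stay appear as N7-O3 with a bond order of 1.35 and C5-O9 with a bond order of 1.40. Put as progress, N7-O9 has covered 55% of the way to its product bond order, and C5-O3 has covered 46% of the way to its product bond order. For the pair, on average the two breaking bonds stand at 51% of their change in bond order. Concerning the place of the saddle point along the path, the blind forecast that the transition state would be early does not hold: the transition state is central.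

A quick look at the charges, each atom beside its own reactant value. O9 carries -0.27 e on O9 at the reactant end of the path and -0.40 e on O9 at the transition state. C5 carries 0.66 e on C5 at the reactant end of the path and 0.66 e on C5 at the transition state.

Finally the energies. Convention for these: the level is ωB97M-V/def2-TZVP//B3LYP-D3(BJ)/def2-SVP in the gas phase and the energies are given in electronic energy, unless something else is named; a barrier is counted from the minimum at the reactant end of the path. The step as a whole has a reaction energy in electronic energy between the minima at the two ends of the path at ωB97M-V/def2-TZVP//B3LYP-D3(BJ)/def2-SVP in the gas phase that comes to -29.2 kcal/mol. How high is the climb out of the ring? Two other functionals are worth noting for my own reference. One gives a barrier of 29.9 kcal/mol in electronic energy above the minimum at the reactant end of the path at B3LYP-D3(BJ)/def2-SVP in the gas phase. Another gives a barrier of 38.7 kcal/mol in electronic energy above the minimum at the reactant end of the path at M06-2X/def2-TZVP//B3LYP-D3(BJ)/def2-SVP in the gas phase. The reference value for these notes is a barrier of 35.4 kcal/mol in electronic energy above the minimum at the reactant end of the path at ωB97M-V/def2-TZVP//B3LYP-D3(BJ)/def2-SVP in the gas phase. Against that number, the blind forecast of 24.0 kcal/mol for the barrier in electronic energy above the minimum at the reactant end of the path at ωB97M-V/def2-TZVP//B3LYP-D3(BJ)/def2-SVP in the gas phase lies 11.4 kcal/mol under the calculated value.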